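`C1CC(/[N:3]=[CH:9]/[CH:6]=[N+:8]=[N-:1])C1`

A cyclobutyl ring sits on N3, and one hydrogen sits on each of C9 and C6, in `C1CC(/[N:3]=[CH:9]/[CH:6]=[N+:8]=[N-:1])C1>>C1CC([n:3]2[n:1][n:8][cH:6][cH:9]2)C1`. The step drawn here, read from left to right, is a ring closure of an alpha-diazoimine to a 1,2,3-triazole. N3 is the imine nitrogen, double-bonded to C9. A single bond joins C9 to C6, and C6 is double-bonded to N8 of the diazo group. N8 carries the formal plus charge and N1, at the end of the chain, the formal minus charge. The reactant thus has an open chain of five atoms running from N3 to N1. The new bond N3-N1 closes it. N3-C9 and C6-N8 drop to single bonds and C9-C6 rises to a double bond. The product has a new five-membered ring with no formal charges, and N3 now bears C9, N1 and the cyclobutyl group. Electronic energies in the gas phase, barriers from the reactant at its lowest located minimum; both levels on geometries from B3LYP-D3(BJ)/def2-SVP. Between M06-2X/def2-TZVP and ωB97M-V/def2-TZVP this step's barrier moves by -2.4 kcal/mol: from 11.9 kcal/mol to 9.5 kcal/mol. In its class, 80 steps computed alike, the same change comes to -2.4 kcal/mol in the median and to between -3.0 kcal/mol and -1.9 kcal/mol in eight of ten: this step lies inside that span. For a next step computed alike expect the barrier at ωB97M-V/def2-TZVP within 0.6 kcal/mol of its barrier at M06-2X/def2-TZVP plus the class's median: of the steps counted, eight of ten or more bear that out. For this step the sum of 11.9 kcal/mol and the median is 9.5 kcal/mol; the barrier at ωB97M-V/def2-TZVP is 9.5 kcal/mol, 0.0 kcal/mol away, within the allowance; without the median the distance is 2.4 kcal/mol. None of the 80 steps counted is this step.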